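Begin with the ring of six reacting atoms, and read it off the reaction as drawn: `C[C:9](=[CH2:5])[C:7](C)=[O:3].C1C[CH:8]=[CH:6]1>>C[C:9]1=[C:7](C)[O:3][C@@H:8]2CC[C@@H:6]2[CH2:5]1`. The step drawn here, read from left to right, is a hetero-Diels-Alder reaction of a heterodiene with an alkene.

What are the two molecules on the left? `[CH2:5]=[C:9](C)[C:7](C)=[O:3]` is the heterodiene: its chain runs from O3 through C7 and C9 to C5, with the double bonds C7-O3 and C5-C9 joined by the single bond C9-C7. `[CH:8]1=[CH:6]CC1` is cyclobutene, a four-membered ring whose one double bond is C6-C8. And on the right? `C[C:9]1=[C:7](C)[O:3][C@@H:8]2CC[C@@H:6]2[CH2:5]1` is the single product, a bicycle in which a six-membered ring holding an oxygen shares the bond C6-C8 with a four-membered ring.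

Which bonds are new? Two bonds form: C5-C6 joins the methylene end of the heterodiene to one alkene carbon, and O3-C8 joins the oxygen to the other. Which are gone? Three double bonds: C7-O3, C5-C9 and C6-C8 each drop to a single bond. C9-C7 rises to a double bond. What sits at the reacting atoms? A methyl group stands on C7 and another on C9, C5 carries two hydrogens, and C6 and C8 carry one hydrogen each. In the product, C6 and C8 are drawn as stereocentres.

The two reaction energies told here are taken between the separate, relaxed molecules of the two sides, as the product side's energy less the reactant side's; a single level serves throughout, B3LYP-D3(BJ)/def2-SVP in the gas phase, for geometries and harmonic frequencies too; throughout this class two molecules become one; free energies are for ideal gases at 298.15 K, each species at 1 atm. For this step the calculation gives a reaction energy of -33.1 kcal/mol in electronic energy and of -15.0 kcal/mol in free energy: its correction is +18.1 kcal/mol. By itself the entropy term is +14.1 kcal/mol: of two molecules' translation and rotation only one molecule's is left in the product; zero-point energy and thermal enthalpy make up the other +4.0 kcal/mol of the correction. Leaving the class aside and counting all 22,021 computed steps in which two molecules become one, none larger than 28 non-hydrogen atoms, +18.1 kcal/mol is the median correction, and from +16.1 kcal/mol to +19.7 kcal/mol lie four in five; for a step whose class is not counted, that gives: electronic reaction energy plus 18.1 kcal/mol, margin 2.0 kcal/mol. That count is mostly of cycloadditions, though, and a whole class of any kind can lie outside its margin, often at about 15 kcal/mol. Among 174 counted steps of this class the median correction is +19.1 kcal/mol; +18.3 kcal/mol to +19.8 kcal/mol holds four in five; this step lies under that range. On a further step of the class the estimate of the reaction energy in free energy is its electronic reaction energy plus 19.1 kcal/mol, give or take 0.8 kcal/mol, as far as that range reaches from the median; it is the correction's spread that the margin measures: how accurate the reaction energy is at this level is another matter. For this step the coarser estimate, -15.0 kcal/mol, meets the computed value to the tenth. By the class's median, -33.1 kcal/mol plus 19.1 kcal/mol, the estimate for this step is -14.0 kcal/mol: a gap of 1.0 kcal/mol to the computed -15.0 kcal/mol, outside the class's margin of 0.8 kcal/mol; on this step the rule by the count of molecules is the closer of the two.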